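`CO[B:5](OC)[CH2:6]/[CH:4]=[CH:9]/Cl.c1coc([CH:3]=[O:2])n1`

In this case B5 bears two methoxy groups and the methylene carbon C6; C6 is joined to C4, C4 is doubly bonded to C9, and C9 carries the chlorine atom. In the partner, the carbonyl carbon C3 carries one hydrogen and the oxazole ring, attached at the ring carbon that stands between the ring oxygen and the ring nitrogen; O2 is the carbonyl oxygen. The reaction as drawn is `CO[B:5](OC)[CH2:6]/[CH:4]=[CH:9]/Cl.c1coc([CH:3]=[O:2])n1>>CO[B:5](OC)[O:2][C@H:3](c1ncco1)[C@@H:9](Cl)[CH:4]=[CH2:6]`.

The product can be read atom by atom. O2 now stands on B5, so boron carries three oxygen atoms: two from the methoxy groups and one from the former carbonyl. C3 has four single bonds, to O2, to C9, to the oxazole ring and to hydrogen. C9 keeps the chlorine atom and links C3 to C4, and the chain ends in a vinyl group, with C4 doubly bonded to C6. C6 has no bond to boron left. The drawn product has two adjacent stereocentres, C3 and C9.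

Two bonds form, C9-C3 and B5-O2, and one breaks, C6-B5. In the same step C4-C6 rises to a double bond, while C9-C4 and O2-C3 each drop to a single bond. All of these bonds lie on one closed path through B5, C6, C4, C9, C3 and O2, and at the transition state these reacting atoms form a ring of six atoms, a chair.

No structure was relaxed in a solvent: each number there rests on single points at the gas-phase geometries and is set against the gas phase; energies are electronic, at B3LYP-D3(BJ)/def2-SVP, the barrier counted from the complex of the two partners; 0.5 kcal/mol or less counts as about the same. For this chair saddle point the calculation gives a barrier of 10.1 kcal/mol in the gas phase. In acetonitrile the conductor-like model lowers the barrier by 0.2 kcal/mol and SMD leaves it unchanged to the tenth of a kcal/mol: both count as about the same as in the gas phase. In toluene the conductor-like model lowers the barrier by 0.1 kcal/mol and SMD raises it by 0.1 kcal/mol: both count as about the same as in the gas phase. Between the two solvents in the conductor-like model the barrier differs by 0.1 kcal/mol, which counts as about the same. The charges are IAO charges. The labelled atoms are the boron atom B5, the carbonyl oxygen O2, the carbonyl carbon C3 and the three chain carbons C6, C4 and C9; at them C9-C3 and B5-O2 form, C6-B5 breaks, C4-C6 rises to a double bond, and C9-C4 and O2-C3 drop to single bonds. The labelled atoms bear 0.25 e less charge, whatever its sign, at the transition state than at the reactant end of the path. Take 100 steps computed alike whose labelled atoms bear over 0.10 e less charge, signs aside, at the transition state: acetonitrile in the conductor-like model lowers the barrier in 31 of them, leaves it about the same in 36 and raises it in 33; this step is among the 36 with about the same barrier; in SMD acetonitrile leaves this step's barrier about the same.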